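How far along its path does the saddle point of the step `c1ccc(C/[CH:4]=[S+:2]/[O-:8])cc1.CC(=O)[C:7]#[CH:1]>>CC(=O)[C:7]1=[CH:1][O:8][S:2][C@@H:4]1Cc1ccccc1` lie, and where does that stand among the steps of its class?

Two bonds have to be made, C4-C7 and O8-C1. C4-S2 drops to a single bond, and C7-C1 drops from the triple bond of the alkyne to a double bond. No pair of atoms bonded in the reactants comes apart in the product.

One reactant is the sulfine `[O-]/[S+]=C/Cc1ccccc1`, the other is the alkyne `C#CC(C)=O`, and the product is `CC(=O)C1=COS[C@@H]1Cc1ccccc1`.

As drawn, from left to right, this step is a 1,3-dipolar cycloaddition of a sulfine (a thiocarbonyl oxide) to an alkyne.

In the sulfine the chain of reacting atoms runs C4, S2, O8. As drawn, S2 stands in the middle with a formal positive charge, O8 at one end with a formal negative charge, and C4 at the other end with a double bond to S2. S2 and O8 carry no further group. C4 bears one hydrogen and a benzyl group, whose methylene carbon is joined directly to C4, with the phenyl ring one atom further out.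

The alkyne is unsymmetrical at its two reacting atoms. C1 is the terminal carbon and bears one hydrogen. C7 bears an acetyl group, whose carbonyl carbon is joined directly to C7 and carries a methyl group.

The labels fix which end meets which. C4, the carbon with the benzyl group, bonds to C7, the carbon with the acetyl group. O8 bonds to C1, the carbon with the hydrogen. At the saddle point the reacting atoms C4, S2, O8, C1 and C7 form a ring of five atoms.

The product is a neutral ring of five atoms, in the order C7, C1, O8, S2, C4, with no formal charge left on S2 or O8. It keeps a double bond between C7 and C1, with the acetyl group on C7 and the hydrogen on C1. C4 is now a stereocentre, bearing its hydrogen and the benzyl group.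

Counted from the complex of the two partners, the energies are electronic, at B3LYP-D3(BJ)/def2-SVP in the gas phase; how far a bond has come is measured by the share made of its change in Wiberg bond order from end to end of the path. The barrier comes to 13.7 kcal/mol, the reaction energy to -65.8 kcal/mol. The saddle point has C4-C7 at 2.43 Å (bond order 0.24) and O8-C1 at 1.92 Å (bond order 0.42). At the saddle point the two forming bonds have come 29% of their way on the mean; its class, 405 steps computed alike, has a median of 30%, with eight of ten from 28% to 31%: this step lies at the lower edge of that span, within a point of its end. Of these steps the half with a reaction energy of -57.5 kcal/mol or under has its saddle points at a median of 29%, the other half at 30%: within a point of each other: in this class the two halves do not part; this step is of the more downhill half. Three classes, computed alike and ordered by their median reaction energies, each with that median and, behind it, the median of how far the bonds have come at its saddle points: this step's own class, 405 steps: -57.5 kcal/mol, 30%; 195 steps of the kind a rearrangement of an isocyanide to a nitrile: -19.3 kcal/mol, 61%; 32 steps of the kind a [2+2] cycloreversion of a cyclobutanone to a ketene and an alkene: +22.7 kcal/mol, 52%. In this step's class the bonds have come within 2 points of the class's median in eight of ten or more of the steps: so much to allow for on a next step of the class. A basis as small as def2-SVP describes oxidised sulfur poorly. With the geometries unchanged, a better level, ωB97M-V/def2-TZVP, gives this step a barrier of 21.6 kcal/mol and a reaction energy of -55.5 kcal/mol. At ωB97M-V/def2-TZVP the median reaction energy for this step's class would be about -50 kcal/mol in place of -57.5 kcal/mol.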